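The five reactions discussed here share one drawn scheme, and the structures are the place to begin. The methoxycarbonyl member is drawn as `COC(=O)[C:4]1=[CH:3][CH:9]=[CH:2]C1.C1COC([CH:8]=[O:1])O1>>COC(=O)[C@:4]12C[C@H:2]([CH:9]=[CH:3]1)[O:1][C@@H:8]2C1OCCO1`. Its ring partner, `COC(=O)[C:4]1=[CH:3][CH:9]=[CH:2]C1`, is a five-membered carbon ring with two double bonds, and the varied group sits directly on C4, one of the two ring carbons that will take a new bond. C4 has C3 and the ring methylene as its neighbours in the ring. C2, the other reacting ring carbon, carries a hydrogen and is bonded to that same methylene. The second partner is the same in all five reactions: `[O:1]=[CH:8]C1OCCO1`. In it, C8 is the carbonyl carbon, attached to a five-membered ring that holds two oxygens, and O1 is the carbonyl oxygen.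

Two bonds form in every member, C4-C8 and C2-O1. C8-O1 drops to a single bond. C4-C3 and C9-C2 each drop to a single bond as well, and C3-C9 rises to a double bond. The reacting atoms form a ring of six atoms at the transition state. In the drawn product, C4 has four neighbours other than hydrogen, and the ring methylene spans C2 and C4 as a bridge.

The members differ only in the group on C4. Beside the methoxycarbonyl member stand the chloro member with `Cl[C:4]1=[CH:3][CH:9]=[CH:2]C1`, the methoxy member with `CO[C:4]1=[CH:3][CH:9]=[CH:2]C1`, the ethyl member with `CC[C:4]1=[CH:3][CH:9]=[CH:2]C1` and the methyl member with `C[C:4]1=[CH:3][CH:9]=[CH:2]C1`. Sorted by the atom attached to C4, three members place a carbon there: the methoxycarbonyl, ethyl and methyl members. In the methoxycarbonyl group that carbon belongs to a carbonyl. The chloro member places a chlorine on C4, and the methoxy member an oxygen.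

A forecast of the barriers was drawn up from such structures before any number was at hand. The forecaster reasoned that the aldehyde would act as the electron-poor partner, so that the barrier should fall as the ring grew richer in electrons and rise as electrons were pulled out of it. It also reasoned that a larger group on C4 would hinder the forming C4-C8 bond. The forecaster judged that the methoxy group would be the strongest donor and compact as well, and it expected the lowest barrier there. The methyl member should come next as a small donor, and the ethyl member should sit just above it with its added size. The chloro group was expected to pull electrons away by induction, and that should put its member fourth. The forecaster argued that the methoxycarbonyl group would withdraw electrons strongly and be the largest of the groups, which should give the highest barrier of the five.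

The barriers need a convention before they can be compared. Unless something else is named, barriers are counted from the separated molecules and given in electronic energy, in the gas phase, at ωB97M-V/def2-TZVP//B3LYP-D3(BJ)/def2-SVP. The blind forecast that the barriers would rise in the order the methoxy member, the methyl member, the ethyl member, the chloro member and the methoxycarbonyl member does not hold: in rising order of the barrier in electronic energy above the separated molecules at ωB97M-V/def2-TZVP//B3LYP-D3(BJ)/def2-SVP in the gas phase: the chloro member, 13.3 kcal/mol, and the methyl member, 13.5 kcal/mol, and the ethyl member, 13.6 kcal/mol, and the methoxycarbonyl member, 13.7 kcal/mol, about the same; the methoxy member, 18.6 kcal/mol. Across the five members, the calculation gives a range of 5.3 kcal/mol between the lowest and the highest value of the barrier in electronic energy above the separated molecules at ωB97M-V/def2-TZVP//B3LYP-D3(BJ)/def2-SVP in the gas phase in the series. Beside it stands a range of 5.6 kcal/mol between the lowest and the highest value of the barrier in electronic energy above the separated molecules at B3LYP-D3(BJ)/def2-SVP in the gas phase in the series.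

How does the energy of the whole reaction run through the same members? In rising order of the reaction energy in electronic energy between the separate, relaxed molecules of the two sides at ωB97M-V/def2-TZVP//B3LYP-D3(BJ)/def2-SVP in the gas phase: the chloro member, -17.0 kcal/mol, and the ethyl member, -16.2 kcal/mol, and the methyl member, -16.2 kcal/mol, about the same; the methoxycarbonyl member, -14.8 kcal/mol; the methoxy member, -12.0 kcal/mol.

The remaining questions concern the bonds themselves, and they too need a convention: the bond orders are of Wiberg's kind, in the IAO basis, at B3LYP-D3(BJ)/def2-SVP. How evenly do the two new bonds develop? In rising order of the synchronicity at the transition state: the chloro member, 0.76, and the ethyl member, 0.76, and the methyl member, 0.76, about the same; the methoxycarbonyl member, 0.84, and the methoxy member, 0.88, about the same. Along the path, the transition state is central in all five members.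

The distances at the saddle points can be taken member by member. The calculation locates lengths of 1.95 Å for C4-C8 and 2.04 Å for C2-O1 at the transition state of the methoxycarbonyl member. Next comes lengths of 1.94 Å for C4-C8 and 2.15 Å for C2-O1 at the transition state of the chloro member, and C4-C8 is further along than C2-O1 at the transition state of the chloro member. Then comes lengths of 1.96 Å for C4-C8 and 2.01 Å for C2-O1 at the transition state of the methoxy member. A further structure has lengths of 1.94 Å for C4-C8 and 2.13 Å for C2-O1 at the transition state of the ethyl member, and at the transition state of the ethyl member, C4-C8 is further along than C2-O1. The last structure has lengths of 1.94 Å for C4-C8 and 2.13 Å for C2-O1 at the transition state of the methyl member, and at the transition state of the methyl member, C2-O1 is less advanced than C4-C8.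

One further quantity remains, the progress of the bond orders in each member. The two forming bonds have made 46% of their change in bond order on average at the transition state of the methoxycarbonyl member, and the two forming bonds have made 42% of their change in bond order on average at the transition state of the chloro member. The two forming bonds have made 47% of their change in bond order on average at the transition state of the methoxy member. In the remaining pair, the two forming bonds have made 43% of their change in bond order on average at the transition state of the ethyl member, and the two forming bonds have made 43% of their change in bond order on average at the transition state of the methyl member.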